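In `C/[N:3]=[CH:8]/[CH:2]=[CH:9]\[O:6][C:7](=O)c1ccc(C(F)(F)F)cc1>>C[N:3](/[CH:8]=[CH:2]\[CH:9]=[O:6])[C:7](=O)c1ccc(C(F)(F)F)cc1`, the bond to be made is N3-C7 and the bond to be broken is O6-C7. The step drawn here, read from left to right, is a 1,5-shift of an acyl group from oxygen to nitrogen.

The reactant is an open chain running from N3 through C8, C2 and C9 to O6. N3 is an imine nitrogen: it bears a methyl group and no hydrogen, and it is doubly bonded to C8. C2 is singly bonded to C8 and doubly bonded to C9, and each of these three carbons carries one hydrogen. O6 is the singly bonded oxygen of an enol ester, joined to C9 on one side and to C7 on the other. C7 is the ester carbonyl carbon. Besides O6, it bears a carbonyl oxygen and a benzene ring, and that ring has a trifluoromethyl group para to C7.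

The product is an amide with an aldehyde at the other end of its chain. N3 is the amide nitrogen, bonded to the methyl carbon, to C8 and to C7, and C7 is the amide carbonyl carbon. O6 has C9 as its one neighbour, and C9, with its hydrogen, is the aldehyde carbon. Along the chain, N3-C8 drops to a single bond, C8-C2 rises to a double bond, C2-C9 drops to a single bond and C9-O6 rises to a double bond. Neither side carries a formal charge.

Electronic energies in the gas phase are used throughout; both levels are run on one set of geometries, from B3LYP-D3(BJ)/def2-SVP; a reaction energy is the difference between the reactant and the product, each at its lowest located minimum. This step's reaction energy is -6.2 kcal/mol at B3LYP-D3(BJ)/def2-SVP and -4.7 kcal/mol at B3LYP-D3(BJ)/def2-TZVP, a shift of +1.5 kcal/mol. In this class, with 156 steps counted, the median shift is +1.5 kcal/mol and eight of ten fall between +0.6 kcal/mol and +2.4 kcal/mol; among those counted, this step lies inside that span. On a further step of the class, add 1.5 kcal/mol to the value at B3LYP-D3(BJ)/def2-SVP, and the result estimates that step's reaction energy at B3LYP-D3(BJ)/def2-TZVP, usually to within 0.9 kcal/mol (how far that span reaches from its median); the margin tells how well the one level can stand in for the other in this class, not how accurate either is. Worked on this step, -6.2 kcal/mol plus 1.5 kcal/mol makes -4.7 kcal/mol: the value at B3LYP-D3(BJ)/def2-TZVP, to the tenth.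

How often such an estimate holds was counted on some computed cases of the class; for further cases it may hold less often.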